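Let us put `C/[CH:4]=[N:9]/[CH:3](C)C` on the board and read it as drawn. C4 is the imine carbon: it carries a methyl group and the hydrogen H4, and it is doubly bonded to N9. On the other side of N9 stands C3, a saturated carbon with two methyl groups and the hydrogen H3. The two hydrogens that interest us are thus held by the two carbons that flank the nitrogen.

Now the products, `C[C-:4]=[N+:9]=[C:3](C)C` and `[H][H]`. C4-H4 breaks and C3-H3 breaks, while H4-H3 forms, all in the same step. C3-N9, drawn single in the reactant, rises to a double bond. What is left behind is drawn with a negative formal charge on C4 and a positive one on N9, the nitrogen now doubly bonded to both carbons.

The saddle point and the minima on both sides of it were optimised at B3LYP-D3(BJ)/def2-SVP, and the other levels we have are single points on those structures. A word on conventions as we turn to energies: energies are given in electronic energy at B3LYP-D3(BJ)/def2-SVP in the gas phase, unless something else is named, and a barrier is counted from the minimum at the reactant end of the path.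

Our questions are these. How high is the climb to a saddle point at which two bonds to hydrogen are given up and dihydrogen leaves? And what happens to that number when we take the same structures to another level?

We start with the shifts. Leaving the dispersion term aside, set against B3LYP-D3(BJ)/def2-SVP, B3LYP/def2-SVP//B3LYP-D3(BJ)/def2-SVP raises the barrier, counted from the minimum at the reactant end of the path, by 1.4 kcal/mol, both in electronic energy in the gas phase. For the third level on our board, set against B3LYP-D3(BJ)/def2-SVP, M06-2X/def2-TZVP//B3LYP-D3(BJ)/def2-SVP raises the barrier, counted from the minimum at the reactant end of the path, by 7.8 kcal/mol, both in electronic energy in the gas phase.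

Then the barriers themselves, in the same order: keeping the structures of the saddle point and of the minima on both sides as B3LYP-D3(BJ)/def2-SVP gave them, the barrier in electronic energy above the minimum at the reactant end of the path in the gas phase is 69.5 kcal/mol at B3LYP-D3(BJ)/def2-SVP, 70.9 kcal/mol at B3LYP/def2-SVP and 77.3 kcal/mol at M06-2X/def2-TZVP.

That leaves the other end of the path, where the charged fragment and dihydrogen sit as a minimum of their own; how does it stand against the reactant? At the geometry's own level we obtain a reaction energy in electronic energy between the minima at the two ends of the path at B3LYP-D3(BJ)/def2-SVP in the gas phase that comes to 55.9 kcal/mol. The next level yields a reaction energy in electronic energy between the minima at the two ends of the path at B3LYP/def2-SVP//B3LYP-D3(BJ)/def2-SVP in the gas phase that comes to 55.3 kcal/mol. For the third level the calculation finds a reaction energy in electronic energy between the minima at the two ends of the path at M06-2X/def2-TZVP//B3LYP-D3(BJ)/def2-SVP in the gas phase that comes to 59.4 kcal/mol.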